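The forecaster's first thought on seeing `[CH2:9]=[CH:5][C:2](=[CH2:6])F` and `[CH2:7]=[C:8](CO)C(=O)OC` was that the four-carbon unit of the one should add across the alkene of the other and close a ring in a single but uneven event. What can be read off the drawings before any reasoning begins? C9 and C6 are the two methylene ends of the fluorinated molecule, C2 bears the fluorine, and C5 stands between C2 and C9. In the other molecule C7 is a methylene end, while C8 bears the ester group and the hydroxymethyl group. C9-C7 forms and C6-C8 forms, so a cyclohexene results, `COC(=O)[C@:8]1(CO)[CH2:7][CH2:9][CH:5]=[C:2](F)[CH2:6]1`, in which C8 has four carbon neighbours. To fix the names, partner A is `[CH2:9]=[CH:5][C:2](=[CH2:6])F`, which bears C2, C5, C6 and C9, and partner B is `[CH2:7]=[C:8](CO)C(=O)OC`, which bears C7 and C8.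

How did the reasoning go from there? The forecaster thought that the fluorine on C2 should make C6 the more nucleophilic end. It reasoned that the ester group should make C7 the more electrophilic end. The forecaster argued that the pairing drawn here would therefore not use the strongest match of the ends, and it expected this to add to the barrier. The forecaster judged that approach to C8 should be the harder one, so it expected the link to C8 to remain long at the saddle point. It expected the link between the two methylene ends to be the shorter of the two. For the barrier, the forecaster reasoned that two molecules joining into one would pay for the freedom of motion they give up, and it thought that the carbon with four carbon neighbours would cost something on top. With one link advanced and the other not, the forecaster concluded that the geometry as a whole should stand midway between the two sides.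

What has to be known first? The geometry of the saddle point, where the reacting atoms form a ring of six atoms in an endo arrangement, with the ester carbonyl group s-cis to the reacting double bond beside it. The optimised structure has C9-C7 at 2.07 Å at the transition state. On this distance, the forecast of 2.10 Å for C9-C7 was 0.03 Å too long, which counts as a hit. The second contact comes out as C6-C8 at 2.51 Å. The forecast of 2.62 Å for C6-C8 was 0.11 Å too long, which counts as a hit. For scale, the finished ring has C9-C7 at 1.53 Å at the product end of the path and C6-C8 at 1.55 Å.

Lengths alone do not tell how much bonding there is, and a measure must be agreed upon: the charges are IAO charges and the bond orders are of Wiberg's kind, in the IAO basis, at B3LYP-D3(BJ)/def2-SVP. By this measure, the bond order of C6-C8 at the transition state, 0.23, is smaller than that of C9-C7, 0.46. Does any charge pass between the two molecules? In the calculation, partner A has given up 0.09 e of charge at the transition state.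

What does it cost to get there? The convention comes before any energy: energies are given in free energy (low modes after Grimme, 1 M) at ωB97M-V/def2-TZVP//B3LYP-D3(BJ)/def2-SVP in the gas phase, unless something else is named, and a barrier is counted from the separated molecules. A sceptic asks what the climb is made of, and the decomposition is available: the 19.3 kcal/mol of electronic energy to distort partner A, the 12.7 kcal/mol of electronic energy to distort partner B and the electronic interaction energy of -21.6 kcal/mol between them add up to the barrier of 10.4 kcal/mol in electronic energy above the separated molecules at B3LYP-D3(BJ)/def2-SVP in the gas phase. How much does the answer depend on the functional? Quite visibly: keeping the structures of the saddle point and of the minima on both sides as B3LYP-D3(BJ)/def2-SVP gave them, the barrier in free energy (low modes after Grimme, 1 M) above the separated molecules in the gas phase is 24.1 kcal/mol at B3LYP-D3(BJ)/def2-SVP, 27.4 kcal/mol at PBE0-D3(BJ)/def2-TZVP, 31.7 kcal/mol at ωB97X-D/6-311+G(d,p), 28.3 kcal/mol at ωB97X-D/def2-SVP and 32.9 kcal/mol at ωB97M-V/def2-TZVP. Does a surrounding medium matter? For one model, going from the gas phase to the SMD (solvation model based on density) continuum model of acetonitrile at B3LYP-D3(BJ)/def2-SVP, in electronic energy, moves the barrier, counted from the separated molecules, by 0.8 kcal/mol, which counts as about the same. And where does the path end? The product side shows a reaction energy of -29.6 kcal/mol in free energy (low modes after Grimme, 1 M) between the separate, relaxed molecules of the two sides at ωB97M-V/def2-TZVP//B3LYP-D3(BJ)/def2-SVP in the gas phase. The number to be judged is then a 32.9 kcal/mol barrier in free energy (low modes after Grimme, 1 M) above the separated molecules at ωB97M-V/def2-TZVP//B3LYP-D3(BJ)/def2-SVP in the gas phase. Against it, the blind forecast of 31.0 kcal/mol for the barrier in free energy (low modes after Grimme, 1 M) above the separated molecules at ωB97M-V/def2-TZVP//B3LYP-D3(BJ)/def2-SVP in the gas phase was 1.9 kcal/mol too low, which counts as a hit.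

One question remains: where along the way from the two molecules to the ring does the saddle point stand? The progress of each new bond can be counted: C9-C7 has made 46% of its change in bond order at the transition state, and C6-C8 has made 24% of its change in bond order. Over both, on average the two forming bonds stand at 35% of their change in bond order. As to the position, the blind forecast that the transition state would be central does not hold: the saddle point is early.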